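What can be read off the drawings before any number? Both reactants, `[CH2:4]=[C:2]([CH2:9][O:5][C:6](=[CH2:3])OC)OC(C)C` and `[CH2:3]=[C:6](OC)[O:5][CH2:9][C:2](=[CH2:4])C(=O)N(C)C`, carry a methoxy group on C6, with C3 as the methylene end on that carbon. O5 links C6 to C9, and C9 is bonded to C2, which carries the methylene C4. C3-C4 forms and O5-C9 breaks, while C9-C2 rises to a double bond and C2-C4 drops to a single bond; C6-O5 rises to a double bond and C3-C6 drops to a single bond. At the transition state the reacting atoms form a ring of six atoms. What differs between the two members? Only the group on C2: isopropoxy in one, dimethylcarbamoyl in the other. C2 itself makes and breaks no bond to another atom, and it stands next to C4, which gains a bond, and next to C9, which loses one.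

What should such a group do? The forecaster reasoned that the breaking of O5-C9 would run ahead of the forming of C3-C4, and that positive character would build on the allyl part. It argued that the isopropoxy oxygen would feed electron density into that part. The dimethylcarbamoyl group would draw density away and would disfavour the loosening of O5-C9. The forecaster concluded that the isopropoxy member would have the lower barrier, and it guessed a size for the gap.

Energies are given in electronic energy at ωB97M-V/def2-TZVP//B3LYP-D3(BJ)/def2-SVP in the gas phase, unless something else is named, and a barrier is counted from the reactant at its lowest located minimum. The members are compared by their boat transition states, and the chair ones are left out. On the order of the two barriers, the blind forecast that the isopropoxy member would have the lower barrier does not hold: the barrier in electronic energy above the reactant at its lowest located minimum at ωB97M-V/def2-TZVP//B3LYP-D3(BJ)/def2-SVP in the gas phase for the dimethylcarbamoyl member, 24.3 kcal/mol, is lower than that for the isopropoxy member, 30.9 kcal/mol. The blind forecast of 3.0 kcal/mol for the gap by which the isopropoxy member would lie below the other, both barriers taken in electronic energy above the reactant at its lowest located minimum at ωB97M-V/def2-TZVP//B3LYP-D3(BJ)/def2-SVP in the gas phase, came out 9.6 kcal/mol too large. The barrier in electronic energy above the reactant at its lowest located minimum at ωB97M-V/def2-TZVP//B3LYP-D3(BJ)/def2-SVP in the gas phase of the isopropoxy member lies 6.6 kcal/mol above that of the dimethylcarbamoyl member.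

What has to be known next is what each transition state looks like. C9 stands next to the changed C2, and O5-C9 is the bond to ask about. O5-C9 at the transition state of the dimethylcarbamoyl member, 1.69 Å, is shorter than that bond at the transition state of the isopropoxy member, 1.92 Å. The other bond to ask about is C3-C4. C3-C4 at the transition state of the dimethylcarbamoyl member, 2.25 Å, is shorter than that bond at the transition state of the isopropoxy member, 2.54 Å.

How far have these two bonds come in each member? Bond orders are Wiberg bond orders in the IAO basis, at B3LYP-D3(BJ)/def2-SVP. The mean share of their change in bond order that the two forming and breaking bonds have made at the transition state of the dimethylcarbamoyl member, 36%, and that at the transition state of the isopropoxy member, 39%, are about the same. The transition state is early in both members. And how evenly do they change? The synchronicity at the transition state of the isopropoxy member, 0.62, is smaller than that at the transition state of the dimethylcarbamoyl member, 0.97. C3-C4 and O5-C9 are about equally far along at the transition state of the dimethylcarbamoyl member, while at the transition state of the isopropoxy member, O5-C9 is further along than C3-C4.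

Where does the step end, with `C=C(CCC(=O)OC)OC(C)C` from one member and `C=C(CCC(=O)OC)C(=O)N(C)C` from the other? The reaction energy in electronic energy between the separate, relaxed molecules of the two sides at ωB97M-V/def2-TZVP//B3LYP-D3(BJ)/def2-SVP in the gas phase for the dimethylcarbamoyl member, -39.1 kcal/mol, and that for the isopropoxy member, -38.2 kcal/mol, are about the same.

Does the C3-C4 distance at the transition state go along with the barrier here?

In this pair the lower barrier in electronic energy above the reactant at its lowest located minimum at ωB97M-V/def2-TZVP//B3LYP-D3(BJ)/def2-SVP in the gas phase goes with the shorter C3-C4 distance at the transition state.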